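Exam question: trace the step below along its computed path, giving the position of the transition state and the order in which the bonds change.

At the reactant end of the path stands the anion `CC(C)(C)[C:9]1([C:3](=O)[N-:8][Cl:1])CC1`. The molecule holds a ring of three carbon atoms. One of these ring atoms is C9, which carries two substituents outside the ring: a tert-butyl group and the carbonyl carbon C3. C3 holds a doubly bonded oxygen and a single bond to N8. N8 bears the formal negative charge and is bonded to Cl1; at this end it has no bond to C9.

The reaction as drawn is `CC(C)(C)[C:9]1([C:3](=O)[N-:8][Cl:1])CC1>>CC(C)(C)[C:9]1([N:8]=[C:3]=O)CC1.[Cl-:1]`. The step drawn here, read from left to right, is a Hofmann rearrangement of an N-haloamide anion to an isocyanate and a halide ion.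

Reading the two sides against each other, C9-N8 forms, and C9-C3 and N8-Cl1 break. C3-N8 rises to a double bond. The chlorine leaves as a free anion, and the formal negative charge now stands on Cl1. On the right, N8 lies between C9 and C3, and C3 keeps its oxygen, so the chain runs from the ring carbon through nitrogen and carbon to oxygen. The tert-butyl group and the ring stay on C9 on both sides of the drawing.

Two conventions apply to the numbers on the path. By bond order is meant the Wiberg bond order in the IAO basis, by charge the IAO charge. Here the level is B3LYP-D3(BJ)/ma-def2-SVP (with p functions on hydrogen) in a conductor-like polarizable continuum model of water, energies are told in electronic energy and a barrier is measured from the minimum at the reactant end of the path, save where something else is named; the geometries were optimised in that medium too.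

On the climb, the bond to look at is N8-Cl1, with C9-C3 and C9-N8 beside it. 26% of the way along the stretch of the path in which the bonds change, the electronic energy at B3LYP-D3(BJ)/ma-def2-SVP (with p functions on hydrogen) in a conductor-like polarizable continuum model of water lies 11.6 kcal/mol above the minimum at the reactant end of the path; C9-N8 measures 2.13 Å (bond order 0.18), C9-C3 measures 1.62 Å (0.74), N8-Cl1 measures 2.33 Å (0.48).

Where does the transition state lie? The transition state comes at 33% of the stretch of the path in which the bonds change.

How high does it stand? The calculation gives a barrier of 12.6 kcal/mol at B3LYP-D3(BJ)/ma-def2-SVP (with p functions on hydrogen) in a conductor-like polarizable continuum model of water, in electronic energy, above the minimum at the reactant end of the path. Beside it stands a barrier of 19.8 kcal/mol at ωB97M-V/def2-TZVP//B3LYP-D3(BJ)/ma-def2-SVP (with p functions on hydrogen) in a conductor-like polarizable continuum model of water, in electronic energy, above the minimum at the reactant end of the path.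

How is the transition state placed by the bond orders? Early or late is judged here by the bond orders: on average the three forming and breaking bonds have come 41% of their way at the transition state (early under 40%, late over 60%), which makes it central; the place on the way, in per cent of the stretch, is a second measure.

Do the bonds change together or one after the other? Along the path C9-N8 lags behind N8-Cl1, and along the path C9-C3 lags behind N8-Cl1. The path runs in one stage.

The bonds to look at next are C9-N8 and C9-C3. 97% of the way along the stretch of the path in which the bonds change, the electronic energy at B3LYP-D3(BJ)/ma-def2-SVP (with p functions on hydrogen) in a conductor-like polarizable continuum model of water lies 31.0 kcal/mol below the minimum at the reactant end of the path; C9-N8 measures 1.49 Å (bond order 0.88), C9-C3 measures 2.16 Å (0.05), N8-Cl1 measures 3.09 Å (0.01).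

The point at 97% of that stretch is not the path's end: its energy stands 18.5 kcal/mol above the minimum at the product end of the path. The calculation gives a -49.5 kcal/mol reaction energy at B3LYP-D3(BJ)/ma-def2-SVP (with p functions on hydrogen) in a conductor-like polarizable continuum model of water, in electronic energy, between the minima at the two ends of the path. B3LYP-D3(BJ)/ma-def2-SVP puts this step's reaction energy too low: on the same geometries ωB97M-V/def2-TZVP gives -41.0 kcal/mol.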